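A: Start at the reactant end, with every bond as drawn. The reactant is `COC(OC)[C@H:4]([CH2:1][CH:7]=[CH2:5])[CH:9]=[CH2:6]`. C4 carries three things that matter: the dimethyl acetal carbon, the vinyl group C9-C6, and the allyl chain that runs from C1 through C7 to C5.

B: And the product?

A: `COC(OC)/[CH:4]=[CH:9]\[CH2:6][CH2:5][CH:7]=[CH2:1]`. Reading one against the other, C1-C4 breaks and C5-C6 forms. C7-C1 rises to a double bond, and so does C4-C9. C5-C7 drops to a single bond, and C9-C6 does too.

B: Six bonds, then, on six carbon atoms. What shape do these atoms take at the saddle point?

A: The reacting atoms form a ring of six atoms there, a chair.

B: Then my questions. Where on the path does the transition state lie? How do the breaking bond and the forming bond stand relative to each other there? Is there one stage or are there several? And how high is the climb?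

A: Two conventions, then we walk. On the energies: unless something else is named, an energy here is an electronic energy at B3LYP-D3(BJ)/def2-SVP in the gas phase, and a barrier is counted from the minimum at the reactant end of the path. On the bonds: bond orders are Wiberg bond orders in the IAO basis.

B: Fine. Take a point on the way up and look at the two ends of the chain, C5 and C6, and at the old link at C4.

A: In the calculation, at 26% of the stretch of the path in which the bonds change the electronic energy at B3LYP-D3(BJ)/def2-SVP in the gas phase is 22.9 kcal/mol above the minimum at the reactant end of the path, with C5-C6 at 2.34 Å (bond order 0.17), C1-C4 at 1.81 Å (0.78).

B: Now the top. Where is it?

A: By the computed path, the transition state comes at 51% of the stretch of the path in which the bonds change. Further, judged by how far the bond changes have come, the transition state is central.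

B: And the two sigma bonds at that place?

A: There, at the transition state, C1-C4 and C5-C6 are about equally far along. Each bond has its own midpoint as well: C1-C4 reaches half of its change at 49% of the stretch of the path in which the bonds change, and C5-C6 reaches half of its change at 52% of that stretch.

B: Any resting place along the way?

A: As for the profile, the path has a single stage.

B: Then the height.

A: The path itself has a barrier in electronic energy above the minimum at the reactant end of the path at B3LYP-D3(BJ)/def2-SVP in the gas phase that comes to 31.6 kcal/mol. A single-point energy on the same geometries yields a barrier in electronic energy above the minimum at the reactant end of the path at ωB97M-V/def2-TZVP//B3LYP-D3(BJ)/def2-SVP in the gas phase that comes to 37.1 kcal/mol.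

B: Go on past the top to the end of the stretch. What I want to see there is the new link between C5 and C6, and the gap that has opened between C1 and C4.

A: The optimised path shows that at 100% of the stretch of the path in which the bonds change the electronic energy at B3LYP-D3(BJ)/def2-SVP in the gas phase is 11.9 kcal/mol above the minimum at the reactant end of the path, with C5-C6 at 1.59 Å (bond order 0.94), C1-C4 at 2.58 Å (0.06).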